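`FC(F)(F)[C:5]#[N+:1][O-:4].O=C[C:8](Cl)=[CH2:7]`

The bonds change within a ring of five atoms at the transition state: C5, N1 and O4 from `FC(F)(F)[C:5]#[N+:1][O-:4]`, and C7 and C8 from `O=C[C:8](Cl)=[CH2:7]`. In the first partner the trifluoromethyl group is attached to C5, and the formal charges lie on N1 and O4. In the second partner C8 bears both the chlorine and the aldehyde group, while C7 is a methylene end. Two bonds form: C5-C8 is a new bond and O4-C7 is a new bond. In the same step C5-N1 drops to a double bond and C8-C7 drops to a single bond. The product `O=C[C@:8]1(Cl)[CH2:7][O:4][N:1]=[C:5]1C(F)(F)F` is a ring of five members in which C8 has become a stereocentre. In the shape found for the saddle point, the aldehyde carbonyl group is s-cis to the reacting C8-C7 double bond.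

The structures leave the energetic questions open. How high is the barrier of this step? From which starting point is it counted? How does the figure depend on the level applied to the same geometries, and on the medium?

A convention is needed before any energy is quoted: the level is ωB97M-V/def2-TZVP//B3LYP-D3(BJ)/def2-SVP in the gas phase and the energies are given in electronic energy, unless something else is named; a barrier is counted from the separated molecules. On that basis the calculation gives a 13.5 kcal/mol barrier in electronic energy above the separated molecules at ωB97M-V/def2-TZVP//B3LYP-D3(BJ)/def2-SVP in the gas phase.

What does the same saddle point cost when the count begins at another starting point? The optimised path then shows a 17.5 kcal/mol barrier in electronic energy above the complex of the two partners at ωB97M-V/def2-TZVP//B3LYP-D3(BJ)/def2-SVP in the gas phase. The distance between the two starting points is available too: counted from the complex of the two partners the barrier in electronic energy at B3LYP-D3(BJ)/def2-SVP in the gas phase is 6.4 kcal/mol higher than counted from the separated molecules. One caution: in a basis of this size each partner borrows the other's basis functions once the two are close, which lowers the complex and the transition state by a few kcal/mol against the separated molecules (basis-set superposition).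

Next comes the level of theory, with the geometries held fixed. Side by side, the barrier in electronic energy above the separated molecules in the gas phase, always with the saddle point and the minima on both sides as optimised at B3LYP-D3(BJ)/def2-SVP, comes to 9.0 kcal/mol at B3LYP-D3(BJ)/def2-SVP, 14.7 kcal/mol at B3LYP/6-31G(d), 12.5 kcal/mol at B3LYP-D3(BJ)/def2-TZVP, 14.4 kcal/mol at ωB97X-D/6-311+G(d,p) and 13.5 kcal/mol at ωB97M-V/def2-TZVP. The individual displacements can be stated against the geometry's own level. Set against B3LYP-D3(BJ)/def2-SVP, B3LYP-D3(BJ)/def2-TZVP//B3LYP-D3(BJ)/def2-SVP raises the barrier, counted from the separated molecules, by 3.5 kcal/mol, both in electronic energy in the gas phase. Set against B3LYP-D3(BJ)/def2-SVP, B3LYP/6-31G(d)//B3LYP-D3(BJ)/def2-SVP raises the barrier, counted from the separated molecules, by 5.8 kcal/mol, both in electronic energy in the gas phase. Set against B3LYP-D3(BJ)/def2-SVP, ωB97X-D/6-311+G(d,p)//B3LYP-D3(BJ)/def2-SVP raises the barrier, counted from the separated molecules, by 5.4 kcal/mol, both in electronic energy in the gas phase.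

The medium remains, treated by two continuum models for each of two solvents. For toluene, going from the gas phase to a conductor-like polarizable continuum model of toluene at B3LYP-D3(BJ)/def2-SVP, in electronic energy, moves the barrier, counted from the separated molecules, by 0.7 kcal/mol, which counts as about the same. With the other model of that solvent, going from the gas phase to the SMD (solvation model based on density) continuum model of toluene at B3LYP-D3(BJ)/def2-SVP, in electronic energy, moves the barrier, counted from the separated molecules, by 0.9 kcal/mol, which counts as about the same. For acetonitrile, going from the gas phase to a conductor-like polarizable continuum model of acetonitrile at B3LYP-D3(BJ)/def2-SVP, in electronic energy, raises the barrier, counted from the separated molecules, by 1.2 kcal/mol. Finally, going from the gas phase to the SMD (solvation model based on density) continuum model of acetonitrile at B3LYP-D3(BJ)/def2-SVP, in electronic energy, moves the barrier, counted from the separated molecules, by 0.8 kcal/mol, which counts as about the same.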